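The acetyl member: `CC(=O)[N-:2]/[N+:3](C)=[N:7]/C.C=CC[CH:9]=[CH2:6]>>C=CC[C@@H:9]1[N:7](C)[N:3](C)[N:2](C(C)=O)[CH2:6]1`

The trifluoroacetyl member: `C/[N:7]=[N+:3](\C)[N-:2]C(=O)C(F)(F)F.C=CC[CH:9]=[CH2:6]>>C=CC[C@@H:9]1[N:7](C)[N:3](C)[N:2](C(=O)C(F)(F)F)[CH2:6]1`

The pair shown is made of two reactions of a single class: from left to right as drawn, a 1,3-dipolar cycloaddition of an azimine to an alkene each time.

The single change between the two structures is the acyl group on N2: the acetyl member has a methyl group on the carbonyl carbon of that group, the trifluoroacetyl member a trifluoromethyl group there. On the left-hand side of each reaction stand two separate molecules. One is the azimine, an open chain of three nitrogen atoms, in which N2 bears the acyl group and a formal negative charge, N3 bears a methyl group and a formal positive charge, and N7 bears a methyl group and is doubly bonded to N3. The other is the diene, with a double bond between C9 and C6; C9 carries the allyl group and C6 is a methylene end. On the right-hand side stands one molecule, a five-membered ring of N2, N3, N7, C9 and C6, with no formal charges. Two bonds form, N7-C9 and N2-C6. N7-N3 drops to a single bond, and C9-C6 drops to a single bond. The acyl group stands on N2 on both sides, an atom whose bonds change. The carbon that bears the three hydrogens or the three fluorines is bonded to the carbonyl carbon and lies two bonds from N2.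

The same structures, those optimised in the gas phase, are used in both media; for both members the reaction energy is taken between the separate, relaxed molecules of the two sides, right-hand side less left-hand side; which member has the lower, that is the more negative, reaction energy is said only for differences above 1.0 kcal/mol; what is compared throughout is the electronic reaction energy at B3LYP-D3(BJ)/def2-SVP.

In the gas phase, -44.7 kcal/mol is computed as the reaction energy of the acetyl member, -45.6 kcal/mol as that of the trifluoroacetyl member, 0.9 kcal/mol from each other: no lower member is named.

The acetyl member has a reaction energy of -41.6 kcal/mol in a conductor-like polarizable continuum model of acetonitrile, the trifluoroacetyl member one of -39.7 kcal/mol, so that the acetyl member lies 1.9 kcal/mol lower.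

On paper, the trifluoroacetyl member's reaction forwards and the acetyl member's backwards add up to an exchange, whose energy is the trifluoroacetyl member's reaction energy less the acetyl member's.

From the gas phase to the conductor-like model of acetonitrile, +3.1 kcal/mol is the shift of the acetyl member's reaction energy and +5.9 kcal/mol that of the trifluoroacetyl member's: the difference goes from -0.9 kcal/mol to +1.9 kcal/mol, a change of 2.8 kcal/mol.

For this class the count runs over 289 pairs, which draw on 214 reactions: 1.0 kcal/mol is the median size of a difference's change, 6.1 kcal/mol that of a reaction energy's shift; in eight pairs out of ten the change is 1.7 kcal/mol or less; for the 224 pairs that can be ranked in the gas phase, the ranking in the conductor-like model of acetonitrile is the same in 193, reversed in 1 and too close to call in 30; this pair was itself counted.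

Looking ahead to the next pair of this class, take the difference in the conductor-like model of acetonitrile to be its value in the gas phase: within 1.7 kcal/mol of that value eight times out of ten; the lower member stays the lower in 193 of 224 pairs that can be ranked; the 1.0 kcal/mol of a difference compares with 6.1 kcal/mol for a reaction energy on its own: at least double; agreement between the two settings is counted; the accuracy of the continuum model is a separate matter.

This pair: a change of 2.8 kcal/mol in the difference, outside the 1.7 kcal/mol that covers eight pairs in ten; and a ranking is possible in the conductor-like model of acetonitrile (the acetyl member lower) but not in the gas phase.

How often such an estimate holds was counted on some computed cases of the class; for further cases it may hold less often.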